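`Cl[B-:1](Cl)([CH2:6][CH:4]=[CH2:3])[N+:9](C1CCC1)=[CH2:5]`

What exactly is the barrier of this step, when several different numbers can all be called by that name?

Begin with the ring of six atoms, B1, C6, C4, C3, C5 and N9, in the reaction as drawn: `Cl[B-:1](Cl)([CH2:6][CH:4]=[CH2:3])[N+:9](C1CCC1)=[CH2:5]>>Cl[B:1](Cl)[N:9](C1CCC1)[CH2:5][CH2:3][CH:4]=[CH2:6]`. B1 is bonded to C6 and to N9, and it bears the formal negative charge. N9 bears the formal positive charge and is doubly bonded to C5. C6 is bonded to C4, and C4 is doubly bonded to C3. The one gap in the ring lies between C3 and C5. As drawn, from left to right, this step is a transfer of the allyl group from boron to the imine carbon within the adduct of an allylborane with an imine, over a ring of six, giving an aminoborane. Across the ring, C3-C5 forms and C6-B1 breaks. C4-C6 rises to a double bond, C3-C4 drops to a single bond, and N9-C5 drops to a single bond as well. At the saddle point, the calculation has these six atoms in a chair.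

How high is that saddle point? What happens to the number when the kind of energy changes? From where is it counted? And where does the step lead?

We need a common ground for the answers: the setting, unless another is named: electronic energy, ωB97M-V/def2-TZVP//B3LYP-D3(BJ)/def2-SVP, the gas phase, with a barrier measured from the reactant at its lowest located minimum. On that ground the calculation gives a barrier that comes to 10.4 kcal/mol above the reactant at its lowest located minimum, in electronic energy at ωB97M-V/def2-TZVP//B3LYP-D3(BJ)/def2-SVP in the gas phase. Now walk through the kinds of energy, one at a time. Zero-point energy enters with a barrier that comes to 10.9 kcal/mol above the reactant at its lowest located minimum, in electronic energy with zero-point energy at ωB97M-V/def2-TZVP//B3LYP-D3(BJ)/def2-SVP in the gas phase. Enthalpy comes next, with a barrier that comes to 10.1 kcal/mol above the reactant at its lowest located minimum, in enthalpy at ωB97M-V/def2-TZVP//B3LYP-D3(BJ)/def2-SVP in the gas phase. Free energy brings a barrier that comes to 11.9 kcal/mol above the reactant at its lowest located minimum, in free energy (harmonic, 1 atm) at ωB97M-V/def2-TZVP//B3LYP-D3(BJ)/def2-SVP in the gas phase. The treatment of the low modes gives a barrier that comes to 11.7 kcal/mol above the reactant at its lowest located minimum, in free energy (low modes after Grimme, 1 atm) at ωB97M-V/def2-TZVP//B3LYP-D3(BJ)/def2-SVP in the gas phase.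

A standard state is the reference concentration or pressure to which a free energy refers for each dissolved species. Changing that reference gives a barrier that comes to 11.9 kcal/mol above the reactant at its lowest located minimum, in free energy (harmonic, 1 M) at ωB97M-V/def2-TZVP//B3LYP-D3(BJ)/def2-SVP in the gas phase. With the low-mode treatment, the same change gives a barrier that comes to 11.7 kcal/mol above the reactant at its lowest located minimum, in free energy (low modes after Grimme, 1 M) at ωB97M-V/def2-TZVP//B3LYP-D3(BJ)/def2-SVP in the gas phase.

Now the starting point. Every count so far begins at the lowest minimum of the single reactant, `C=CC[B-](Cl)(Cl)[N+](=C)C1CCC1`. The path has a starting point of its own, at its reactant end. Counting from there gives a barrier that comes to 10.4 kcal/mol above the minimum at the reactant end of the path, in electronic energy at ωB97M-V/def2-TZVP//B3LYP-D3(BJ)/def2-SVP in the gas phase.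

The step leads to `C=CCCN(B(Cl)Cl)C1CCC1`. The step has a reaction energy of -19.3 kcal/mol between the minima at the two ends of the path, in electronic energy at B3LYP-D3(BJ)/def2-SVP in the gas phase. The step has a reaction energy of -19.1 kcal/mol between the minima at the two ends of the path, in electronic energy at ωB97M-V/def2-TZVP//B3LYP-D3(BJ)/def2-SVP in the gas phase.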